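Here is the reaction: `C[N-:8][N+:3]#[C:4]C(F)(F)F.COC[C:7]#[C:6]C>>COC[c:7]1[n:8](C)[n:3][c:4](C(F)(F)F)[c:6]1C`. Two bonds have to be made, C4-C6 and N8-C7. And what has to be broken? Nothing outright: go through the atoms and you will find that each atom of the two partners reappears in the product, so no atom leaves.

Now take the partners one at a time. In `C[N-:8][N+:3]#[C:4]C(F)(F)F` you have a chain of three atoms, N8, N3 and C4. N8 carries a methyl group and a minus sign, N3 carries a plus sign, and C4 carries the trifluoromethyl group. C4-N3 is drawn as a triple bond. In `C[C:6]#[C:7]COC` you have an alkyne: C6-C7 is the triple bond, C6 carries a methyl group and C7 carries the methoxymethyl group.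

What do the ends of the chain do? N8 bonds to C7 and C4 bonds to C6, so the chain and the alkyne close on each other. The two alkyne carbons carry different groups, so read the labels with care: the methyl group on N8 and the methoxymethyl group on C7 end up on neighbouring ring atoms, and so do the trifluoromethyl group on C4 and the methyl group on C6.

What comes out? You get `COC[c:7]1[c:6](C)[c:4](C(F)(F)F)[n:3][n:8]1C`, a pyrazole with a ring of five atoms: N8, N3, C4, C6 and C7. Walk round that ring and you meet all five bonds in play: the two new ones, then C4-N3 and C6-C7, each drawn triple in its reactant, and N3-N8, which links the same two nitrogens on both sides of the arrow.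

And the transition state? There the reacting atoms form a ring of five atoms. How high is that saddle point?

Energies are electronic, at B3LYP-D3(BJ)/def2-SVP; the barrier is counted from the complex of the two partners; each number in a solvent rests on single points at the gas-phase geometries and is set against the gas phase; 0.5 kcal/mol or less counts as about the same. For this step, the calculation gives a barrier of 11.8 kcal/mol in the gas phase. With the conductor-like model, acetonitrile raises the barrier by 1.3 kcal/mol; toluene raises it by 0.8 kcal/mol. With SMD, acetonitrile raises the barrier by 1.5 kcal/mol; toluene raises it by 0.6 kcal/mol. For each solvent the two continuum models, the conductor-like one and SMD, give barriers within 0.5 kcal/mol of each other. By charge is meant the IAO charge. The labelled atoms are N8, N3 and C4 of `C[N-:8][N+:3]#[C:4]C(F)(F)F`, with C6 and C7 of `C[C:6]#[C:7]COC`; at them C4-C6 and N8-C7 form, while C4-N3, C6-C7 and N3-N8 change in bond order. At the transition state the labelled atoms bear 0.17 e less charge, signs aside, than at the reactant end of the path. Of every 100 steps computed alike whose labelled atoms bear over 0.10 e less charge, signs aside, at the transition state, acetonitrile in the conductor-like model lowers the barrier in 31, leaves it about the same in 37 and raises it in 32: this step is one of the 32 with the higher barrier; in SMD acetonitrile raises this step's barrier.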